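Start with the bonds in this step: `CC[S+:4]([CH2:7][CH3:8])[CH-:1]c1ccc(Cl)cc1>>[CH2:8]=[CH2:7].CC[S:4][CH2:1]c1ccc(Cl)cc1`. H8-C1 forms. H8-C8 breaks, and C7-S4 breaks as well. C8-C7 rises to a double bond.

Now read the left side with those labels in mind. S4 carries a positive charge as drawn and holds three carbons: an ethyl group, C7 of a second ethyl group, and C1. C1 carries the negative charge and the chlorophenyl ring. Where is H8? It sits on C8, the end carbon of that second ethyl group, and it has to reach C1. On the right of the arrow you find `[CH2:8]=[CH2:7]` and `CC[S:4][CH2:1]c1ccc(Cl)cc1`. S4 is then neutral as drawn, C1 bears the former H8, and both formal charges are gone. The step drawn here, read from left to right, is an alpha',beta elimination of a free sulfonium ylide over five centres, the ylide carbon taking the beta hydrogen, giving an alkene and a sulfide.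

So what is open? How high is the saddle point between these two ends? And when somebody hands you a barrier, what exactly are you being handed: one number, or a number that moves with the method behind it?

Fix the terms before any figure appears: energies are given in electronic energy at ωB97M-V/def2-TZVP//B3LYP-D3(BJ)/def2-SVP in the gas phase and a barrier is counted from the reactant at its lowest located minimum, unless something else is named. For this step the calculation gives a barrier of 23.3 kcal/mol at ωB97M-V/def2-TZVP//B3LYP-D3(BJ)/def2-SVP in the gas phase, in electronic energy, above the reactant at its lowest located minimum.

Is that the barrier, then? It is one quotation of it. Keep the structures, change only the way the energy is evaluated, and you can ask the same question four more times. Write the answers side by side on the board. The barrier in electronic energy above the reactant at its lowest located minimum in the gas phase, always with the saddle point and the minima on both sides as optimised at B3LYP-D3(BJ)/def2-SVP, comes to 13.6 kcal/mol at B3LYP-D3(BJ)/def2-SVP, 14.5 kcal/mol at B3LYP-D3(BJ)/6-31G(d), 16.0 kcal/mol at PBE0-D3(BJ)/def2-SVP, 19.5 kcal/mol at PBE0-D3(BJ)/def2-TZVP and 23.3 kcal/mol at ωB97M-V/def2-TZVP.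

Now take the level on which the structures were optimised as your reference and compare against it, one level at a time. What happens when only the basis set is exchanged? Going from B3LYP-D3(BJ)/def2-SVP to B3LYP-D3(BJ)/6-31G(d)//B3LYP-D3(BJ)/def2-SVP, in electronic energy in the gas phase, moves the barrier, counted from the reactant at its lowest located minimum, by 0.9 kcal/mol: the two values count as about the same. Next, a different functional on the reference basis set: what happens there? Going from B3LYP-D3(BJ)/def2-SVP to PBE0-D3(BJ)/def2-SVP//B3LYP-D3(BJ)/def2-SVP, in electronic energy in the gas phase, raises the barrier, counted from the reactant at its lowest located minimum, by 2.4 kcal/mol. And with that functional on the other basis set? Going from B3LYP-D3(BJ)/def2-SVP to PBE0-D3(BJ)/def2-TZVP//B3LYP-D3(BJ)/def2-SVP, in electronic energy in the gas phase, raises the barrier, counted from the reactant at its lowest located minimum, by 5.9 kcal/mol.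

Where does the step lead? Look at the two ends of the path, once at the reference level and once at the level of our opening figure. The path closes with a -23.5 kcal/mol reaction energy at B3LYP-D3(BJ)/def2-SVP in the gas phase, in electronic energy, between the minima at the two ends of the path. The same step has a -22.3 kcal/mol reaction energy at ωB97M-V/def2-TZVP//B3LYP-D3(BJ)/def2-SVP in the gas phase, in electronic energy, between the minima at the two ends of the path.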